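Student: How high is the barrier when the hydroxyl hydrogen of `O[CH:4]=[C:8]=[C:5]=[CH:9][OH:7]` is handed over to the carbon at the other end of the cumulene, and what does the saddle point look like?

Tutor: Let me begin with what a forecaster made of it who had only the drawn structures. The forecaster thought at once of an intramolecular hydrogen shift through a six-membered ring. It reasoned that the electronic rearrangement should be benign. The cost, it argued, would lie in geometry. The forecaster pictured the four carbons of the cumulene as lying essentially in a line, so that H7 would sit a long distance from C4 in the reactant. It reasoned that the chain would have to bend at both central carbons to bring the hydrogen within reach, and that this bending would be paid for on top of the partial breaking of a strong bond between oxygen and hydrogen. The hydroxyl group on C4 was thought to help a little, but the forecaster judged that it could not remove the bending penalty. A high barrier was therefore expected. On the look of the transition state the forecaster reasoned that the hydrogen transfer itself should lean toward the reactant, because it expected the reaction to release energy. It also thought that the carbon framework would be strongly distorted at that point, and so it guessed a central transition state. O7-H7 was expected to be moderately stretched, and C4-H7 was expected to be long.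

Now the structures themselves, written with labels as `O[CH:4]=[C:8]=[C:5]=[CH:9][OH:7]>>O[CH2:4][C:8]#[C:5][CH:9]=[O:7]`. O7-H7 breaks and C4-H7 forms. C4-C8 drops to a single bond, and C5-C9 drops to a single bond as well. C9-O7 rises to a double bond, and C8-C5 rises to a triple bond. The reacting atoms H7, O7, C9, C5, C8 and C4 make up a ring of six atoms at the transition state.

Take the geometry next. The calculation gives O7-H7 measuring 0.98 Å in the reactant as the data set optimised it, and C4-H7 measuring 1.10 Å in the product as the data set optimised it. Between those two pictures stands the saddle point, where the calculation gives O7-H7 at 1.23 Å and C4-H7 at 1.55 Å at the transition state, along with a single imaginary frequency of 1363i cm-1.

To say how much each bond has changed we need a convention: the bond orders are of Wiberg's kind, in the IAO basis and the charges are IAO charges, at B3LYP-D3(BJ)/def2-SVP on the data set's geometries. At the saddle point the calculation gives a bond order of 0.49 for O7-H7 at the transition state and a bond order of 0.32 for C4-H7. In shares of the whole change: O7-H7 has made 43% of its change in bond order, and C4-H7 has made 35% of its change in bond order. For the pair the calculation says that on average the two forming and breaking bonds stand at 39% of their change in bond order. The carbon chain shows a bond order of 1.42 for C4-C8, a bond order of 2.17 for C8-C5 and a bond order of 1.29 for C5-C9. The carbon-oxygen bond shows a bond order of 1.49 for C9-O7. The hydrogen itself is described by H7 with a charge of 0.35 e in the reactant as the data set optimised it and by H7 with a charge of 0.27 e at the transition state.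

Now your question about the height. A word on the energies: barriers are counted from the reactant as the data set optimised it; unless something else is named they are given in electronic energy, in the gas phase, at B97-D3/def2-mSVP. The saddle point and the energies at B97-D3/def2-mSVP come from the data set of Grambow, Pattanaik and Green, which checked that the motion of the imaginary mode fits the bonds that change and reports no path followed down from the saddle point; ours, on the data set's geometries, are the bond orders, the charges and any energy named at B3LYP-D3(BJ)/def2-SVP. The data set lists this step in the opposite direction: the side told here as the reactant is the one that it lists as the product, and the barrier told here is counted from the data set's own energies of the saddle point and of that side. For the step as we have told it, the calculation gives a 44.9 kcal/mol barrier in electronic energy at B97-D3/def2-mSVP in the gas phase (above the reactant as the data set optimised it). Between the two sides it gives a reaction energy of -9.8 kcal/mol in electronic energy at B97-D3/def2-mSVP in the gas phase (between the two sides as the data set optimised them). For the way back it gives a reverse barrier in electronic energy at B97-D3/def2-mSVP in the gas phase (above the product as the data set optimised it) that comes to 54.7 kcal/mol.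

That leaves the verdicts, item by item. On the barrier: the blind forecast of 44.0 kcal/mol for the barrier in electronic energy at B97-D3/def2-mSVP in the gas phase (above the reactant as the data set optimised it) was 0.9 kcal/mol too low, which counts as a hit. On the breaking bond: the blind forecast of 1.20 Å for O7-H7 at the transition state was 0.03 Å too short, which counts as a hit. On the forming bond: the forecast of 1.50 Å for C4-H7 was 0.05 Å too short, which counts as a hit. On the character of the saddle point: the blind forecast that the transition state would be central does not hold: this is an early transition state.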